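`O(c1cc[c:7]([c:5]([NH:3][C:4]([C@@H:1]2SCC(c3c2ccc(c3)C2CCCCC2)=O)=[O:6])c1)OCC)CC`

Look first at what flanks the moving bond. C4 carries O6 and C1, a ring carbon that bears sulfur and belongs to a ring fused to a benzene ring with a cyclohexyl group, and that fused ring also holds a ketone. N3 carries H3 and C5, a carbon of a benzene ring with an ethoxy group on the neighbouring C7 and another farther round. Here is the whole molecule: `O(c1cc[c:7]([c:5]([NH:3][C:4]([C@@H:1]2SCC(c3c2ccc(c3)C2CCCCC2)=O)=[O:6])c1)OCC)CC`. The moving part is the C4-N3 bond. What kind of step is this? No bond forms or breaks: this is a turn about the carbon-nitrogen bond of an N-aryl amide. Keep one name in mind for what follows. A neural network potential named OrbMol v2 yielded both energies and geometries.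

A forecaster saw a note on the starting form, the drawing and the kind of step, and no number. The forecaster placed C5 on the side of O6 at the start, with the ring lying in the amide plane, an ortho hydrogen touching O6 and H3 reaching toward the ethoxy oxygen on C7. Turning about C4-N3 broke the overlap of the nitrogen lone pair with the carbonyl, and that loss was taken as the main cost. The aryl group competed for that lone pair and the branched C1 strained the start a little, which pulled the barrier down, but the forecaster judged that the specially stabilised start, whose contact distorted at the saddle point, pushed back about as hard. In the end form the forecaster pictured the aryl ring facing the crowded C1 and turned out of plane, with its conjugation weakened and its contacts weakened or lost, and placed that form above the start. At the saddle point the C4-N3 bond was thought to lose its partial double-bond character and to stretch toward a single bond.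

What did the calculation find? C5 and H3 trade places: C5 is on the side of O6 in the first minimum, H3 in the second minimum. The torsion angle O6-C4-N3-H3 goes from about 180° in the first minimum to 54° in the transition structure and to about 10° in the second minimum. The torsion angle O6-C4-N3-C5 runs from about -5° in the first minimum to -70° at the transition state and to about 175° in the second minimum. At the transition state both groups on N3 lean toward O6, one on each face of the carbonyl plane. C4-N3 runs from 1.36 Å in the first minimum to 1.44 Å at the saddle point and to 1.37 Å in the second minimum. In the first minimum C4-O6 is 1.22 Å, at the transition state 1.20 Å, in the second minimum 1.22 Å, and C4-C1 is 1.53 Å at all three points. The sum of the three bond angles at N3 reads about 335° at the saddle point, against 360° in the first minimum and 358° in the second minimum. Only one of the two paths over the top was calculated. The group joined through C5-N3 turns as well, and in the first minimum the twist about C5-N3 (zero when flat) is about 5°, at the transition state about 35°, in the second minimum about 55°.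

What does the passage cost? Energies are gas-phase electronic energy, counted from the starting form, unless noted. The molecule pays a barrier of 17.2 kcal/mol in electronic energy. The path was followed from a single starting conformer. You can also read a barrier of 17.5 kcal/mol in free energy (298 K, one atmosphere, low modes after Grimme) and a barrier of 15.0 kcal/mol in electronic energy for the way back. The end lies 2.2 kcal/mol above the start in electronic energy, and in free energy at 298 K the end lies at 2.5 kcal/mol against the start. Whose numbers stand behind all this? OrbMol v2 stands in for ωB97M-V in def2-TZVPD.

Now the verdicts. On the barrier in electronic energy the forecaster offered 18.0 kcal/mol, which is 0.8 kcal/mol too high. For the end minus the start in electronic energy the guess stood at 5.0 kcal/mol, 2.8 kcal/mol too high. For the axis at the transition state the guess stood at 1.43 Å, 0.01 Å too short.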